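`FC(F)(F)[C:8]([CH:9]=[CH2:1])=[CH2:5].CC(=O)/[CH:3]=[CH:2]/Cl`

Two bonds have to be made in this step: C1-C2 forms between the unsubstituted methylene end of the diene `[CH2:1]=[CH:9][C:8](=[CH2:5])C(F)(F)F` and the chlorine-bearing carbon of `CC(=O)/[CH:3]=[CH:2]/Cl`, and C5-C3 forms between the other methylene end and the carbon next to the acetyl group. In the same step C1-C9, C8-C5 and C2-C3 each drop to a single bond, while C9-C8 rises to a double bond. The trifluoromethyl group stands on C8. The product `CC(=O)[C@@H]1CC(C(F)(F)F)=CC[C@H]1Cl` holds a cyclohexene ring. At the saddle point the reacting atoms form a ring of six, in the exo arrangement, with the diene s-cis.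

How high is the barrier of this single saddle point, and how does its value depend on the quantity that is quoted? A convention is needed at the outset: energies are given in electronic energy at ωB97M-V/def2-TZVP//B3LYP-D3(BJ)/def2-SVP in the gas phase, unless something else is named, and a barrier is counted from the separated molecules. Under that convention the calculation gives a 16.4 kcal/mol barrier in electronic energy above the separated molecules at ωB97M-V/def2-TZVP//B3LYP-D3(BJ)/def2-SVP in the gas phase.

The kind of energy is varied next, with the saddle point left as it is. With vibrational zero-point terms included, the value becomes a 17.9 kcal/mol barrier in electronic energy with zero-point energy above the separated molecules at ωB97M-V/def2-TZVP//B3LYP-D3(BJ)/def2-SVP in the gas phase. The thermal step comes next, and going from electronic energy to enthalpy at B3LYP-D3(BJ)/def2-SVP in the gas phase moves the barrier, counted from the separated molecules, by 0.9 kcal/mol, which counts as about the same. For the free energy in the plain harmonic treatment, the computed result is a 30.6 kcal/mol barrier in free energy (harmonic, 1 atm) above the separated molecules at ωB97M-V/def2-TZVP//B3LYP-D3(BJ)/def2-SVP in the gas phase. On the change of standard state one obtains a 28.7 kcal/mol barrier in free energy (harmonic, 1 M) above the separated molecules at ωB97M-V/def2-TZVP//B3LYP-D3(BJ)/def2-SVP in the gas phase.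

The soft vibrations can also be handled differently. In the treatment after Grimme, the entropy of each vibration is interpolated between that of a harmonic oscillator and that of a free rotor, lying closer to the rotor the softer the vibration is, while zero-point energy and enthalpy remain harmonic. As for its effect, going from electronic energy to free energy (low modes after Grimme, 1 atm) at B3LYP-D3(BJ)/def2-SVP in the gas phase raises the barrier, counted from the separated molecules, by 15.6 kcal/mol.

What do other levels of theory give on the same geometries? Side by side, the barrier in electronic energy above the separated molecules in the gas phase, always with the saddle point and the minima on both sides as optimised at B3LYP-D3(BJ)/def2-SVP, comes to 9.9 kcal/mol at B3LYP-D3(BJ)/def2-SVP, 9.6 kcal/mol at B3LYP-D3(BJ)/6-31G(d), 13.6 kcal/mol at M06-2X/6-311+G(d,p), 12.8 kcal/mol at M06-2X/6-31G(d) and 16.4 kcal/mol at ωB97M-V/def2-TZVP. For one of the alternative functionals, set against B3LYP-D3(BJ)/def2-SVP, M06-2X/6-311+G(d,p)//B3LYP-D3(BJ)/def2-SVP raises the barrier, counted from the separated molecules, by 3.7 kcal/mol, both in electronic energy in the gas phase. With the alternative basis for the geometry's own functional, set against B3LYP-D3(BJ)/def2-SVP, B3LYP-D3(BJ)/6-31G(d)//B3LYP-D3(BJ)/def2-SVP moves the barrier, counted from the separated molecules, by 0.3 kcal/mol, which counts as about the same, both in electronic energy in the gas phase.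

Returning to the level of the opening convention, with the soft modes treated after Grimme, the same saddle point is quoted with a 32.0 kcal/mol barrier in free energy (low modes after Grimme, 1 atm) above the separated molecules at ωB97M-V/def2-TZVP//B3LYP-D3(BJ)/def2-SVP in the gas phase.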